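The bonds to be made in `O=S(=O)(c1ccccc1)[CH:8]=[N+:9]=[N-:1].CO[C:7]#[CH:4]>>CO[C:7]1=[CH:4][N:1]=[N:9][C@H:8]1S(=O)(=O)c1ccccc1` are C8-C7 and N1-C4. Every atom of the two reactants reappears in the drawn product, and no bond is drawn as broken outright. C8 is the diazo carbon; it carries one hydrogen and a sulfonyl group whose sulfur bears a phenyl ring. N9 is bonded to C8 and to the terminal N1, and the formal charges of the reactant sit on these two nitrogens, plus on N9 and minus on N1. C7 and C4 are the two carbons of the alkyne: C7 bears the methoxy group, C4 a hydrogen. So the diazo carbon ends up on the carbon with the methoxy group, and the terminal nitrogen on the carbon with the hydrogen. The drawn product has one five-membered ring beside the phenyl ring, and it carries no formal charges. In that product C8-N9 drops to a single bond. The triple bond C7-C4 is drawn there as a double bond. N1 and N9 are joined by a double bond in both drawings. C8 ends as a stereocentre, with its hydrogen, the sulfonyl group, N9 and C7 around it.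

The step drawn here, read from left to right, is a 1,3-dipolar cycloaddition of a diazo compound to an alkyne.

Two matters are open: where along the path the transition state lies, and how high the barrier is. Energies and bond orders carry the account from here. As to the conventions, energies are given in electronic energy at B3LYP-D3(BJ)/def2-SVP in the gas phase, unless something else is named, and a barrier is counted from the complex of the two partners. As to the bonds, the bond orders are of Wiberg's kind, in the IAO basis.

The distances to look at run from C8 to C7 and from N1 to C4. In the calculation, at 24% of the stretch of the path in which the bonds change the electronic energy at B3LYP-D3(BJ)/def2-SVP in the gas phase is 18.8 kcal/mol above the complex of the two partners, with C8-C7 at 2.25 Å (bond order 0.25), N1-C4 at 2.42 Å (0.20). Where on the path does the transition state lie? The transition state comes at 28% of the stretch of the path in which the bonds change. Judged by how far the bond changes have come, the transition state is early. How high is the barrier? The calculation arrives at a barrier in electronic energy above the complex of the two partners at B3LYP-D3(BJ)/def2-SVP in the gas phase that comes to 18.9 kcal/mol. Beside it the calculation sets a barrier in electronic energy above the complex of the two partners at ωB97M-V/def2-TZVP//B3LYP-D3(BJ)/def2-SVP in the gas phase that comes to 22.4 kcal/mol. Along the path the bonds change in one stage.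

Past the transition state the pairs to read are again C8 with C7 and N1 with C4. On the computed path, at 77% of the stretch of the path in which the bonds change the electronic energy at B3LYP-D3(BJ)/def2-SVP in the gas phase is 21.9 kcal/mol below the complex of the two partners, with C8-C7 at 1.61 Å (bond order 0.93), N1-C4 at 1.86 Å (0.83). The point at 77% of that stretch is not the path's end: its energy stands 35.2 kcal/mol above the minimum at the product end of the path. The step as drawn has a reaction energy in electronic energy between the minima at the two ends of the path at B3LYP-D3(BJ)/def2-SVP in the gas phase that comes to -57.1 kcal/mol.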